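`C/[CH:9]=[CH:1]/N.[H]/[N:6]=[C:2](\C)N>>C[C@@:2]1(N)[NH:6][C@H:9](C)[C@H:1]1N` joins an enamine, whose carbon-carbon double bond bears a methyl group at one end and an amino group at the other, to an acetamidine; C2-C1 forms and N6-C9 forms, closing a saturated ring of three carbons and one nitrogen. Which carbon of the enamine double bond, the one bearing the amino group or the one bearing the methyl group, is most negative at the transition state of the three places?

To fix the names, partner A is `C/[CH:9]=[CH:1]/N`, which bears C1 and C9, and partner B is `[H]/[N:6]=[C:2](\C)N`, which bears C2 and N6. In the calculation the reactant end of the path is one complex in which the two partners lie side by side.

The IAO charges on the labelled atoms, at B3LYP-D3(BJ)/def2-SVP, in e, each at the reactant end of the path, at the transition state and at the product end: C1 -0.05, -0.35, -0.03; C9 -0.19, 0.06, 0.01; N6 -0.53, -0.58, -0.43; C2 0.29, 0.40, 0.24.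

C1 is the alkene carbon that bears the amino group of partner A, and C2 is the amidine carbon, which bears a methyl group, an amino group and the imine nitrogen. For these two atoms, of the three places it is at the transition state that C1 is most negative: by 0.30 e against the reactant end of the path, by 0.32 e against the product end; of the three places it is at the transition state that C2 is most positive: by 0.11 e against the reactant end of the path, by 0.16 e against the product end. C9 is the alkene carbon with the methyl group, the neighbour of C1; the largest shift toward positive charge among the labelled atoms on the way to the transition state is C9's: 0.25 e. Counted over all atoms of the amidine, partner B as a whole bears a net charge of +0.19 e at the transition state: it has given up that much negative charge to the other partner.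

Once more in the order reactant end of the path, transition state, product end, the bonds that change have these Wiberg orders (IAO basis, at B3LYP-D3(BJ)/def2-SVP): C2-C1 0.00, 0.21, 0.92; N6-C9 0.00, 0.47, 0.99; C1-C9 1.83, 1.21, 0.97; C2-N6 1.79, 1.19, 0.98.

N6 is the imine nitrogen of partner B, which keeps its hydrogen and meets C9, while the amidine carbon meets C1. Here of the bonds that form or break, N6-C9, which forms, has come furthest at the transition state, 48% of its change in bond order, and C2-C1, which forms, least, 22%.

Added up over the changing bonds that end at one atom, the Wiberg orders at the reactant end of the path, at the transition state and at the product end come to: C1 (C2-C1 and C1-C9): 1.83, 1.42, 1.89, lowest at the transition state; C2 (C2-C1 and C2-N6): 1.79, 1.40, 1.90, lowest at the transition state; C9 (N6-C9 and C1-C9): 1.83, 1.68, 1.96, lowest at the transition state.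

Where a labelled atom with two or more changing bonds is more negative at the transition state than at either end of the path, the sum of these bonds' orders is lowest at the transition state, by 0.10 or more against both ends, in 95 of every 100 such atoms in the steps computed for this set as this one was, neither lowest nor highest by that much in 5, and highest in 0; C1 belongs to the 95 with the lowest sum at the transition state.

For the closure of the ring of four reacting atoms, the computed path has a barrier of 66.5 kcal/mol in electronic energy above the separated molecules at ωB97M-V/def2-TZVP//B3LYP-D3(BJ)/def2-SVP in the gas phase.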